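Two partners meet here, and the drawing says what each brings: `COc1ccccc1C[C:9]#[CH:2].C[S:7][OH:4]>>COc1ccccc1C/[CH:9]=[CH:2]/[S@@:7](C)=[O:4]`. The alkyne is a terminal one: C2 carries only its own hydrogen, and its neighbour C9 carries a methylene group. That methylene group leads to a benzene ring, which has a methoxy group on the next ring carbon. The other partner is small: S7 carries a methyl group and O4, and O4 carries H4. On the product side, S7 sits on C2, the former H4 sits on C9, and O4 stays on S7 with a double bond. So two bonds form, C2-S7 and C9-H4, and one breaks, O4-H4, while C9-C2 drops to a double bond.

The step drawn here, read from left to right, is a syn addition of a sulfenic acid to an alkyne over five centres, giving the vinyl sulfoxide.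

How high is this step? Counted from where? And how far does the answer move when the method or the surroundings change? One saddle point stands behind all three questions.

Any number needs its terms stated: energies are given in electronic energy at ωB97M-V/def2-TZVP//B3LYP-D3(BJ)/def2-SVP in the gas phase and a barrier is counted from the separated molecules, unless something else is named. For this step the calculation finds a barrier of 14.5 kcal/mol in electronic energy above the separated molecules at ωB97M-V/def2-TZVP//B3LYP-D3(BJ)/def2-SVP in the gas phase.

The two partners also form a complex at the reactant end of the path, and that minimum is a starting point of its own. Counted from there, the step has a barrier of 23.8 kcal/mol in electronic energy above the complex of the two partners at ωB97M-V/def2-TZVP//B3LYP-D3(BJ)/def2-SVP in the gas phase. How far apart do the two zeros lie on the level used for the geometry? Counted from the complex of the two partners the barrier in electronic energy at B3LYP-D3(BJ)/def2-SVP in the gas phase is 12.4 kcal/mol higher than counted from the separated molecules. One caution: in a basis of this size each partner borrows the other's basis functions once the two are close, which lowers the complex and the transition state by a few kcal/mol against the separated molecules (basis-set superposition).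

Now the method itself. What do other levels make of the same saddle point? Keeping the structures of the saddle point and of the minima on both sides as B3LYP-D3(BJ)/def2-SVP gave them, the barrier in electronic energy above the separated molecules in the gas phase is 8.1 kcal/mol at B3LYP-D3(BJ)/def2-SVP, 15.0 kcal/mol at B3LYP/6-31G(d), 15.2 kcal/mol at M06-2X/def2-TZVP, 14.6 kcal/mol at ωB97X-D/def2-TZVP and 14.5 kcal/mol at ωB97M-V/def2-TZVP. Each of these can also be set against the starting level, one at a time. For one of them, going from B3LYP-D3(BJ)/def2-SVP to B3LYP/6-31G(d)//B3LYP-D3(BJ)/def2-SVP, in electronic energy in the gas phase, raises the barrier, counted from the separated molecules, by 6.9 kcal/mol. For the remaining two, going from B3LYP-D3(BJ)/def2-SVP to M06-2X/def2-TZVP//B3LYP-D3(BJ)/def2-SVP, in electronic energy in the gas phase, raises the barrier, counted from the separated molecules, by 7.1 kcal/mol, and going from B3LYP-D3(BJ)/def2-SVP to ωB97X-D/def2-TZVP//B3LYP-D3(BJ)/def2-SVP, in electronic energy in the gas phase, raises the barrier, counted from the separated molecules, by 6.5 kcal/mol.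

Everything so far treats the molecules as isolated. What happens to the count once a solvent surrounds them? With one solvent, the barrier, counted from the separated molecules, rises by 4.1 kcal/mol on the way from the gas phase into a conductor-like polarizable continuum model of acetonitrile, at B3LYP-D3(BJ)/def2-SVP, in electronic energy, and the barrier, counted from the separated molecules, rises by 3.9 kcal/mol on the way from the gas phase into the SMD (solvation model based on density) continuum model of acetonitrile, at B3LYP-D3(BJ)/def2-SVP, in electronic energy. With the other, the barrier, counted from the separated molecules, rises by 2.4 kcal/mol on the way from the gas phase into a conductor-like polarizable continuum model of toluene, at B3LYP-D3(BJ)/def2-SVP, in electronic energy, and the barrier, counted from the separated molecules, rises by 2.0 kcal/mol on the way from the gas phase into the SMD (solvation model based on density) continuum model of toluene, at B3LYP-D3(BJ)/def2-SVP, in electronic energy.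

Where does the step lead, once the saddle point is passed? The geometry's own level has a reaction energy of -14.6 kcal/mol in electronic energy between the minima at the two ends of the path at B3LYP-D3(BJ)/def2-SVP in the gas phase. The step ends with a reaction energy of -22.4 kcal/mol in electronic energy between the minima at the two ends of the path at ωB97M-V/def2-TZVP//B3LYP-D3(BJ)/def2-SVP in the gas phase.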